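The drawing comes first: `Fc1cccc([N+:5](=[CH2:2])[CH-:8]/[CH:4]=[CH:9]\[CH3:6])c1>>Fc1cccc([N:5]([CH3:2])/[CH:8]=[CH:4]\[CH:9]=[CH2:6])c1`. On the left, N5 carries an aryl ring, with a fluorine meta to N5, and a formal plus charge. N5 has a double bond to C2, a methylene end, and a single bond to C8, which carries a formal minus charge. From C8 a chain runs on through C4 and C9, with a double bond between C4 and C9, and it stops at C6, a methyl group. H6 is one of the three hydrogens on that methyl group. C8, C4 and C9 each carry one hydrogen and no other group.

On the right, the aryl ring is still on N5 and both formal charges are gone. The former H6 now sits on C2, and C2 is a methyl group on N5. The chain from C8 to C6 has become a diene.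

Reading across, H6-C2 forms and H6-C6 breaks. C4-C8 rises to a double bond, and C6-C9 rises to a double bond. C9-C4 drops to a single bond, and N5-C2 drops to a single bond.

The step drawn here, read from left to right, is a [1,6] shift of hydrogen from a methyl group, cis to the dipole on the far carbon of the vinyl group, to the methylene end of a vinyl azomethine ylide, giving an N-methyl-1-aminodiene.

H6 has to get from C6 to C2, and in the drawing N5, C8, C4 and C9 lie between those two carbons.

Some ground rules come ahead of the numbers: what follows is electronic energy at B3LYP-D3(BJ)/def2-SVP in the gas phase, with each barrier counted from the minimum at the reactant end of the path, wherever nothing else is named. By bond order is meant the Wiberg bond order in the IAO basis.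

Where on the way does the transition state lie? The transition state comes at 32% of the stretch of the path in which the bonds change.

How high is the climb to it? The calculation gives a 2.4 kcal/mol barrier above the minimum at the reactant end of the path, in electronic energy at B3LYP-D3(BJ)/def2-SVP in the gas phase. Beside it stands a 4.9 kcal/mol barrier above the minimum at the reactant end of the path, in electronic energy at ωB97M-V/def2-TZVP//B3LYP-D3(BJ)/def2-SVP in the gas phase.

How far have the bonds to H6 changed at the transition state? At the transition state the two forming and breaking bonds stand, on average, at 28% of their change in bond order; under 40% counts as early and over 60% as late, so it is early; the per cent of the stretch measures something else, the place on the way. The path runs in one stage.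

Now look at H6 and its two neighbours, C2 and C6. What are the energy and the two distances to H6 at the next point on the path? The point at 48% of the stretch of the path in which the bonds change has an electronic energy at B3LYP-D3(BJ)/def2-SVP in the gas phase of 2.7 kcal/mol below the minimum at the reactant end of the path, with 1.31 Å for H6-C2 (bond order 0.61), 1.47 Å for H6-C6 (0.32).

Keep watching H6-C2 and H6-C6. The point at 94% of that stretch has an energy of -21.6 kcal/mol, with 1.10 Å for H6-C2 (bond order 0.90), 1.99 Å for H6-C6 (0.04). At 94% of that stretch the path is not yet at its end: the energy there lies 5.2 kcal/mol above the minimum at the product end of the path. The step has a reaction energy of -26.8 kcal/mol between the minima at the two ends of the path, in electronic energy at B3LYP-D3(BJ)/def2-SVP in the gas phase.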